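Which bonds have to be made and broken in `C[C:8]1=[CH:6][CH:9]=[C:3](c2c(F)c(F)c(F)c(F)c2F)[CH2:7][S:5](=O)(=O)[CH2:2]1>>C[C:8](/[CH:6]=[CH:9]\[C:3](c1c(F)c(F)c(F)c(F)c1F)=[CH2:7])=[CH2:2].O=[S:5]=O`, and what can I carry from this step to a further one of its class?

Two bonds have to break, C7-S5 and C2-S5, and S5 leaves the carbon skeleton with its two oxygens. Among the carbons, C7-C3, C9-C6 and C8-C2 each rise to a double bond, and C3-C9 and C6-C8 each drop to a single bond. The step drawn here, read from left to right, is a cheletropic loss of sulfur dioxide from a 2,7-dihydrothiepine 1,1-dioxide to a hexa-1,3,5-triene whose middle double bond is cis along the chain.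

Let us read the two sides slowly, starting on the left. The reactant is one molecule, a seven-membered ring of one sulfur and six carbons. S5 carries two oxygens, and its ring neighbours are the methylene carbons C2 and C7. C2 is bonded on to C8, and C7 on to C3. C8 bears a methyl group and C3 bears a pentafluorophenyl group. Each of these two carbons is doubly bonded to a ring partner that has a single hydrogen: C8 to C6, and C3 to C9. A single bond joins C6 and C9 in the reactant.

The right side holds two molecules. One is sulfur dioxide, `O=[S:5]=O`, in which the partners of S5 are its two oxygens alone. The other is the open chain `[CH2:2]=[C:8](C)/[CH:6]=[CH:9]\[C:3](=[CH2:7])c1c(F)c(F)c(F)c(F)c1F`, whose six chain carbons run in the order C2, C8, C6, C9, C3, C7. C2 and C7 are its methylene ends.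

Both levels are run on one set of geometries, from B3LYP-D3(BJ)/def2-SVP; the comparison is of electronic energies in the gas phase; reaction energies are differences between the separate, relaxed molecules of the two sides. The reaction energy of this step is 21.5 kcal/mol at B3LYP-D3(BJ)/def2-SVP, 24.2 kcal/mol at B3LYP-D3(BJ)/def2-TZVP; the shift is +2.7 kcal/mol. Over 137 counted steps of this class, the same change of level shifts the reaction energy by +3.2 kcal/mol in the median, by +1.7 kcal/mol to +3.9 kcal/mol in eight of ten; among those counted, this step lies inside that span. Given a further step of the class, add 3.2 kcal/mol to its reaction energy at B3LYP-D3(BJ)/def2-SVP to estimate the one at B3LYP-D3(BJ)/def2-TZVP, usually to within 1.5 kcal/mol, that span's farthest reach from its median; such a margin covers the move from one level to the other and says nothing of the error left at the second. On this step: 21.5 kcal/mol plus 3.2 kcal/mol gives 24.7 kcal/mol; the calculation at B3LYP-D3(BJ)/def2-TZVP has 24.2 kcal/mol, a gap of 0.5 kcal/mol, inside the margin.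

How often such an estimate holds was counted on some computed cases of the class; for further cases it may hold less often.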